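What goes on in this step, and what should I keep in mind for a further one of its kind?

Let us start from the groups on and next to the reacting atoms, in the step as drawn: `CC1(C[Si](C)(C)C)C[C:7](=[O+:6][O-:4])C1>>C[Si](C)(C)C[C@]1(C)C[C@@:7]2(C1)[O:6][O:4]2`. As drawn, from left to right, this step is a closure of a carbonyl oxide to a dioxirane.

The reactant is built on a four-membered carbon ring. C7 is one of the atoms of that ring, and its two ring neighbours are methylene carbons. Its remaining partner is O6, joined by a double bond. O6 bears the formal positive charge and is also bonded to O4, which bears the formal negative charge and has no other partner. Across the ring from C7 stands a carbon with two substituents, a methyl group and a trimethylsilylmethyl group, whose silicon atom carries three methyl groups.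

The product has a second ring, a three-membered one of one carbon and two oxygens. C7 is the atom shared by the two rings, which makes the product a spiro compound. The new bond is C7-O4, and C7-O6 drops to a single bond. The drawing loses no bond. C7 now has four single bonds, two to the methylene carbons and one to each oxygen, and the product carries no formal charges.

Both levels are run on one set of geometries, from B3LYP-D3(BJ)/def2-SVP; a reaction energy is the difference between the reactant and the product, each at its lowest located minimum; electronic energies in the gas phase are used throughout. This step's reaction energy reads -21.3 kcal/mol at B3LYP-D3(BJ)/def2-SVP and -25.1 kcal/mol at ωB97M-V/def2-TZVP: the reaction energy shifts by -3.8 kcal/mol. Over 32 counted steps of this class, the shift has its median at -4.6 kcal/mol; -5.9 kcal/mol to -3.8 kcal/mol holds eight of ten; this step, one of those counted, lies at the upper end of that span. For a further step of this class, the reaction energy at ωB97M-V/def2-TZVP is estimated as the one at B3LYP-D3(BJ)/def2-SVP less 4.6 kcal/mol, usually to within 1.3 kcal/mol, that span's farthest reach from its median; that margin is on the change of level alone. Worked on this step, -21.3 kcal/mol less 4.6 kcal/mol makes -25.9 kcal/mol; at ωB97M-V/def2-TZVP the calculation gives -25.1 kcal/mol, a gap of 0.8 kcal/mol, inside the margin; without the median shift the two values lie 3.8 kcal/mol apart.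

How often such an estimate holds was counted on some computed cases of the class; for further cases it may hold less often.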